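Look at who sits where in `CC/[CH:7]=[N+:6](/C)[O-:1].CC[C:9]#[C:3]C>>CC[C@@H:7]1[N:6](C)[O:1][C:9](CC)=[C:3]1C`. On the left, C7 carries an ethyl group and one hydrogen and is double-bonded to N6. N6 carries a methyl group and a formal positive charge, and its other neighbour, O1, carries the formal negative charge. In the second molecule, C3 and C9 are joined by a triple bond, with a methyl group on C3 and an ethyl group on C9. On the right, C7-C3 and O1-C9 are new bonds, so a five-membered ring closes through C7, N6, O1, C9 and C3. C7-N6 drops to a single bond, and C3-C9, triple on the left, stands as a double bond in that ring. Every alkyl group stays on the atom that carried it, and C7 keeps its hydrogen.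

As drawn, from left to right, this step is a 1,3-dipolar cycloaddition of a nitrone to an alkyne.

The saddle point and the minima on both sides were optimised at B3LYP-D3(BJ)/def2-SVP, and every other level is a single point on those geometries. At the saddle point the reacting atoms form a ring of five atoms. How high is the climb from the two molecules to that saddle point? What does each single point give for that climb and for the full step, and how far does each barrier differ from the one at the geometry's own level?

For the numbers, what follows is electronic energy at B3LYP-D3(BJ)/def2-SVP in the gas phase wherever nothing else is named, with each barrier counted from the separated molecules. In the calculation the climb comes out as an 11.6 kcal/mol barrier above the separated molecules, in electronic energy at B3LYP-D3(BJ)/def2-SVP in the gas phase. For the full step the calculation has a -47.8 kcal/mol reaction energy between the separate, relaxed molecules of the two sides, in electronic energy at B3LYP-D3(BJ)/def2-SVP in the gas phase.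

The first single point swaps one density functional for another on the same basis set. It gives a 10.6 kcal/mol barrier above the separated molecules, in electronic energy at PBE0-D3(BJ)/def2-SVP//B3LYP-D3(BJ)/def2-SVP in the gas phase. Over the full step it gives a -54.7 kcal/mol reaction energy between the separate, relaxed molecules of the two sides, in electronic energy at PBE0-D3(BJ)/def2-SVP//B3LYP-D3(BJ)/def2-SVP in the gas phase.

The next one keeps that density functional and swaps the basis set. The climb now comes out as a 14.6 kcal/mol barrier above the separated molecules, in electronic energy at PBE0-D3(BJ)/def2-TZVP//B3LYP-D3(BJ)/def2-SVP in the gas phase, and the full step as a -48.6 kcal/mol reaction energy between the separate, relaxed molecules of the two sides, in electronic energy at PBE0-D3(BJ)/def2-TZVP//B3LYP-D3(BJ)/def2-SVP in the gas phase. In electronic energy in the gas phase, the change from B3LYP-D3(BJ)/def2-SVP to PBE0-D3(BJ)/def2-TZVP//B3LYP-D3(BJ)/def2-SVP raises the barrier, counted from the separated molecules, by 3.0 kcal/mol.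

The third keeps that basis set and swaps the density functional. Here the climb is a 16.3 kcal/mol barrier above the separated molecules, in electronic energy at ωB97M-V/def2-TZVP//B3LYP-D3(BJ)/def2-SVP in the gas phase, and the full step is a -48.7 kcal/mol reaction energy between the separate, relaxed molecules of the two sides, in electronic energy at ωB97M-V/def2-TZVP//B3LYP-D3(BJ)/def2-SVP in the gas phase. In electronic energy in the gas phase, the change from B3LYP-D3(BJ)/def2-SVP to ωB97M-V/def2-TZVP//B3LYP-D3(BJ)/def2-SVP raises the barrier, counted from the separated molecules, by 4.7 kcal/mol.

The remaining single point changes both density functional and basis set. Its climb is a 13.5 kcal/mol barrier above the separated molecules, in electronic energy at M06-2X/6-31G(d)//B3LYP-D3(BJ)/def2-SVP in the gas phase, and its full step is a -53.7 kcal/mol reaction energy between the separate, relaxed molecules of the two sides, in electronic energy at M06-2X/6-31G(d)//B3LYP-D3(BJ)/def2-SVP in the gas phase. In electronic energy in the gas phase, the change from B3LYP-D3(BJ)/def2-SVP to M06-2X/6-31G(d)//B3LYP-D3(BJ)/def2-SVP raises the barrier, counted from the separated molecules, by 1.9 kcal/mol.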